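Look at the reactant with me, `[H]/N=[C:3]([O:2]C)/[C:6](C)=[CH:8]/C`, and read off what sits where. C3 is the imine carbon: it carries a double bond to a nitrogen that bears one hydrogen, a single bond to the methoxy oxygen O2, and a single bond to C6. C6 bears a methyl group and is drawn with a double bond to C8. C8 bears a methyl group and one hydrogen. Now look at the product, `C[O:2][CH:8](C)[C:6](C)=[C:3]=N`. Where is the methoxy group? It sits on C8. So the step is a shift of the methoxy group along the chain of three carbons, from one end to the other.

Which bonds does that take? C8-O2 forms, and O2-C3 breaks. The carbon skeleton adjusts around them: C8-C6 drops to a single bond, and C6-C3 rises to a double bond, so that C3 ends with a double bond on either side, one to C6 and one to nitrogen. And what shape do the reacting atoms take at the saddle point? O2, C3, C6 and C8 form a ring of four atoms there.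

You now have two questions that the drawing leaves open. How high is the saddle point above the reactant? And how does the product stand against the reactant? Before any value, the convention: energies are given in electronic energy at B3LYP-D3(BJ)/def2-SVP in the gas phase, unless something else is named, and a barrier is counted from the minimum at the reactant end of the path.

For the saddle point, the calculation finds a barrier of 68.9 kcal/mol in electronic energy above the minimum at the reactant end of the path at B3LYP-D3(BJ)/def2-SVP in the gas phase. For the second question you get a reaction energy in electronic energy between the minima at the two ends of the path at B3LYP-D3(BJ)/def2-SVP in the gas phase that comes to 21.9 kcal/mol.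

A number like this always belongs to the method that produced it. What do single points on the same optimised structures give? As a start, going from B3LYP-D3(BJ)/def2-SVP to B3LYP/def2-SVP//B3LYP-D3(BJ)/def2-SVP, in electronic energy in the gas phase, moves the barrier, counted from the minimum at the reactant end of the path, by 0.2 kcal/mol, which counts as about the same. The product side comes with a reaction energy in electronic energy between the minima at the two ends of the path at B3LYP/def2-SVP//B3LYP-D3(BJ)/def2-SVP in the gas phase that comes to 22.2 kcal/mol.

What about the next name in the row? Here going from B3LYP-D3(BJ)/def2-SVP to M06-2X/def2-TZVP//B3LYP-D3(BJ)/def2-SVP, in electronic energy in the gas phase, raises the barrier, counted from the minimum at the reactant end of the path, by 5.8 kcal/mol. Its companion value is a reaction energy in electronic energy between the minima at the two ends of the path at M06-2X/def2-TZVP//B3LYP-D3(BJ)/def2-SVP in the gas phase that comes to 20.2 kcal/mol. To finish the row, going from B3LYP-D3(BJ)/def2-SVP to ωB97M-V/def2-TZVP//B3LYP-D3(BJ)/def2-SVP, in electronic energy in the gas phase, raises the barrier, counted from the minimum at the reactant end of the path, by 2.3 kcal/mol. The two ends of the path are separated by a reaction energy in electronic energy between the minima at the two ends of the path at ωB97M-V/def2-TZVP//B3LYP-D3(BJ)/def2-SVP in the gas phase that comes to 20.5 kcal/mol.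

Do you want all four barriers in one line for your notes? Write this down: the barrier in electronic energy above the minimum at the reactant end of the path in the gas phase, always with the saddle point and the minima on both sides as optimised at B3LYP-D3(BJ)/def2-SVP, comes to 68.9 kcal/mol at B3LYP-D3(BJ)/def2-SVP, 69.1 kcal/mol at B3LYP/def2-SVP, 74.7 kcal/mol at M06-2X/def2-TZVP and 71.2 kcal/mol at ωB97M-V/def2-TZVP.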